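At the reactant end of the path stand two partners. In `COC(=O)[C:4]#[N+:8][S-:7]`, C4 carries an ester group and is triply bonded to N8; N8 bears a formal positive charge and is joined to the terminal S7, which bears a formal negative charge. The three atoms C4, N8 and S7 form an open chain. In `CS[CH:3]=[CH2:5]`, C3 carries a methylthio group and a hydrogen atom and is doubly bonded to C5, a methylene end. The step as drawn is `COC(=O)[C:4]#[N+:8][S-:7].CS[CH:3]=[CH2:5]>>COC(=O)[C:4]1=[N:8][S:7][CH2:5][C@@H:3]1SC`. As drawn, from left to right, this step is a 1,3-dipolar cycloaddition of a nitrile sulfide to an alkene.

Reading the labels across the arrow, two bonds form, C4-C3 and S7-C5. They link the ends of the chain to the two alkene carbons: C4 to the carbon bearing the methylthio group, S7 to the methylene end. C3-C5 drops to a single bond. C4-N8, drawn triple on the left, stands double on the right, and N8 keeps its two neighbours C4 and S7 as drawn. The formal charges on N8 and S7 are absent from the product, `COC(=O)[C:4]1=[N:8][S:7][CH2:5][C@@H:3]1SC`. This product holds a five-membered ring with one nitrogen atom and one sulfur atom; its ester group and its methylthio group stand on neighbouring ring carbons, and the ring sulfur is bonded to the methylene carbon. All bonds inside the ester group and the methylthio group are drawn alike on both sides. The changes as drawn lie at the five atoms C3, C4, C5, N8 and S7.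

Energies are given in electronic energy at B3LYP-D3(BJ)/def2-SVP in the gas phase, unless something else is named, and a barrier is counted from the complex of the two partners. Further, the bond orders are of Wiberg's kind, in the IAO basis.

Which distances and bond orders do C4-C3 and S7-C5 show on the climb? At 24% of the stretch of the path in which the bonds change the electronic energy at B3LYP-D3(BJ)/def2-SVP in the gas phase is 10.9 kcal/mol above the complex of the two partners, with C4-C3 at 2.33 Å (bond order 0.17), S7-C5 at 2.88 Å (0.15). Where, along this stretch, does the transition state lie? The transition state comes at 34% of the stretch of the path in which the bonds change. Judged by how far the bond changes have come, the transition state is early. The path has a single stage. How high does the transition state stand? The calculation puts it at a barrier of 11.8 kcal/mol in electronic energy above the complex of the two partners at B3LYP-D3(BJ)/def2-SVP in the gas phase. A second level of theory gives a barrier of 13.5 kcal/mol in electronic energy above the complex of the two partners at ωB97M-V/def2-TZVP//B3LYP-D3(BJ)/def2-SVP in the gas phase.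

Beyond the transition state, C4-C3 and S7-C5 are again the bonds to look at: at 97% of the stretch of the path in which the bonds change the electronic energy at B3LYP-D3(BJ)/def2-SVP in the gas phase is 27.4 kcal/mol below the complex of the two partners, with C4-C3 at 1.54 Å (bond order 0.96), S7-C5 at 2.18 Å (0.87). At 97% of that stretch the path is not yet at its end: the energy there lies 12.5 kcal/mol above the minimum at the product end of the path. The step as a whole has a reaction energy of -39.9 kcal/mol in electronic energy between the minima at the two ends of the path at B3LYP-D3(BJ)/def2-SVP in the gas phase. For steps of this kind the more reliable ωB97M-V/def2-TZVP puts the reaction energy about 10 kcal/mol lower than B3LYP-D3(BJ)/def2-SVP does, which would make it about -50 kcal/mol for this step.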